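In `[cH:7]1[cH:6][n:4][n:8][cH:10][n:1]1.CO/[CH:2]=[CH:5]/C#N>>CO[C@H:2]1[C@@H:6]2[CH:7]=[N:1][C@@H:10]([N:8]=[N:4]2)[C@@H:5]1C#N`, the groups at the reacting atoms can be read straight from the drawing. The alkene `CO/[CH:2]=[CH:5]/C#N` carries a methoxy group on C2 and a cyano group on C5, one substituent at each end of its double bond, and each of these two carbons also bears one hydrogen; as drawn, the two groups stand on opposite sides of C2-C5. The ring partner `[cH:7]1[cH:6][n:4][n:8][cH:10][n:1]1` is a six-membered ring of three carbons and three nitrogens with no substituent at all: C6, C7 and C10 each bear only hydrogen. Its reacting carbons are C6 and C10, and two ring atoms separate them on either way round the ring, N4 and N8 on one, C7 and N1 on the other. C6 has N4 and C7 as ring neighbours; C10 has N8 and N1. As drawn, from left to right, this step is a Diels-Alder reaction of an azine with an alkene.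

Two new bonds form in this step: C6-C2 joins the ring to the carbon with the methoxy group, and C10-C5 joins it to the carbon with the cyano group. No bond breaks outright; every other change is a change of bond order. In the alkene part, C2-C5 drops to a single bond. In the ring part, C6-N4 and N8-C10 drop to single bonds, and C7-C6 and C10-N1 do the same. N4-N8 rises to a double bond, and C7-N1 rises to a double bond. The product keeps every atom of both partners. C6 and C10 are now bridgehead carbons, each bonded to four atoms and each still bearing its hydrogen, and three bridges of two atoms link them: N4 and N8, C7 and N1, C2 and C5. Any two of these bridges, with the two bridgeheads, make up a six-membered ring. C7 keeps its hydrogen. The methoxy group stays on C2, which is now bonded to the bridgehead C6, and the cyano group stays on C5, which is now bonded to the bridgehead C10.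

A bond's progress is the share made of its change in Wiberg bond order from end to end of the path; the energies, electronic, in the gas phase, at B3LYP-D3(BJ)/def2-SVP, count from the complex of the two partners. The barrier comes to 32.1 kcal/mol, the reaction energy to +6.4 kcal/mol. The saddle point in numbers: C6-C2 2.15 Å (bond order 0.38) and C10-C5 2.00 Å (bond order 0.49). The 210 steps of its class, computed alike, have a median of 42% for how far the two forming bonds have come at the saddle point, and eight of ten lie between 39% and 44%; here it is 47% on the mean: this step lies over the upper end of that span. Of these steps the half with a reaction energy of -7.0 kcal/mol or under has its saddle points at a median of 41%, the other half at 43%: in this class the bonds have come less far at the saddle points of the more downhill steps; this step is of the less downhill half. Over 87 classes computed alike the classes' saddle points lie at a median of 27% in the most downhill third of the classes, by their median reaction energies (-107.9 kcal/mol to -31.5 kcal/mol), of 39% in the middle third and of 51% in the third at the uphill end (-9.5 kcal/mol to +39.7 kcal/mol); this step's class, at -7.0 kcal/mol, stands in the last third; for related steps textbooks know this direction, the more downhill the earlier the saddle point, as the Hammond postulate. A next step of this step's class has 3 points to allow for around the class's median: eight of ten or more of its steps keep within that; less far the more downhill that next step is. For steps of this kind the more reliable ωB97M-V/def2-TZVP puts the reaction energy about 6 kcal/mol lower than B3LYP-D3(BJ)/def2-SVP does, which would make it about 0 kcal/mol for this step. At ωB97M-V/def2-TZVP the median reaction energy for this step's class would be about -13 kcal/mol in place of -7.0 kcal/mol.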